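Reading the groups off the drawing, `CCOC(=O)C[C@@H:8]([CH2:7]C)[O:2][C:3](SC)=[S:1]>>CCOC(=O)C/[CH:8]=[CH:7]/C.CS[C:3](=[O:2])[SH:1]`, C8 carries one hydrogen, the oxygen O2 and a methylene group that leads on to the ethyl ester, and its neighbour C7 carries a methyl group and, among its hydrogens, H7.

As drawn, from left to right, this step is a Chugaev elimination.

The reactant `CCOC(=O)C[C@@H:8]([CH2:7]C)[O:2][C:3](=[S:1])SC` is a xanthate: O2 joins C8 to C3, and C3 bears a methylthio group and a double bond to the sulfur S1. C8 is a stereocentre as drawn. Two molecules stand on the product side. One of them, `C/[CH:7]=[CH:8]/CC(=O)OCC`, is an unsaturated ethyl ester, with the methyl group on C7 and the ester-bearing methylene group on C8 drawn trans to each other. The other, `CS[C:3](=[O:2])[SH:1]`, holds C3, O2, S1 and H7 along with the methylthio group, and S1 is now a thiol sulfur. H7 passes from C7 to S1: H7-C7 breaks and H7-S1 forms. C8-O2 breaks as well. O2-C3 rises to a double bond, C3-S1 drops to a single bond, and C7-C8 rises to a double bond. At the transition state the reacting atoms form a ring of six atoms.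

The energies are electronic, in the gas phase; each reaction energy is taken between the separate, relaxed molecules of the two sides; the two levels differ in how the energy is computed, not in the structures: the geometries are those of B3LYP-D3(BJ)/def2-SVP. From B3LYP/def2-SVP to B3LYP-D3(BJ)/def2-SVP this step's reaction energy goes from 8.6 kcal/mol to 19.0 kcal/mol; the shift is +10.4 kcal/mol. Within the class, over 224 counted steps, the median shift is +7.8 kcal/mol and eight of ten fall between +5.5 kcal/mol and +10.0 kcal/mol; this step is among those counted and lies over that span. With a further step of this class in hand, its reaction energy at B3LYP/def2-SVP plus 7.8 kcal/mol stands for the one at B3LYP-D3(BJ)/def2-SVP, give or take 2.3 kcal/mol, that span's farthest reach from its median; such a margin covers the move from one level to the other and says nothing of the error left at the second. This step by the rule: 8.6 kcal/mol plus 7.8 kcal/mol comes to 16.4 kcal/mol; at B3LYP-D3(BJ)/def2-SVP the calculation gives 19.0 kcal/mol, a gap of 2.6 kcal/mol, outside the margin; the rule aside, 10.4 kcal/mol separates the value at B3LYP/def2-SVP from the value at B3LYP-D3(BJ)/def2-SVP.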